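The forecaster could see the structures, the bonds that change, the level and the medium, but no number of the calculation. The reaction as drawn is `O=C(O)C[N:9](CCCCC1(C(=O)c2c(C1=O)cccc2)c1ccccc1)C.O=C(NC)[CH2:7][Cl:2]>>CNC(=O)[CH2:7][N@@+:9](C)(CCCCC1(c2ccccc2)C(=O)c2ccccc2C1=O)CC(=O)O.[Cl-:2]`. The change drawn is a displacement of halide from an alkyl halide by a tertiary amine. In the substrate, N9 is bonded to a methyl group, a carboxymethyl arm and a four-carbon chain, and that chain runs to a five-membered ring with two carbonyl groups and a phenyl group. In the chloroacetamide, C7 is a methylene carbon bonded to Cl2 and to the amide carbonyl carbon. N9-C7 forms and C7-Cl2 breaks.

The forecaster pictured one backside attack, with the lone pair of N9 at C7 and chloride leaving from the opposite side. The forecaster reasoned that two neutral molecules would become an ammonium ion and a chloride ion. Only the attraction within that ion pair and contacts to the departing chloride would pay for this charge separation. The forecaster thought that the amide carbonyl would make C7 more electrophilic. The acid hydrogen was expected to reach toward the leaving chloride, and the amide hydrogen was expected to do the same. The carboxymethyl arm should make N9 less nucleophilic. The forecaster argued that bringing two molecules together would cost free energy as well, since translational and rotational motion would be lost. The forecaster concluded with one value for the free energy barrier from these terms. The forecaster reasoned that C7-Cl2 should be well stretched at the saddle point, since chloride would have to carry substantial negative charge. The forecaster thought that N9-C7 would be fairly short at that point, and that it would be clearly longer than a finished ammonium bond.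

The origin of the energies and structures is a neural network potential named OrbMol v2. In what comes next, the measure is gas-phase free energy (298 K, 1 atm, low modes treated after Grimme), from the isolated molecules, where nothing else is named. For this step the calculation arrives at a barrier that comes to 33.7 kcal/mol. The blind forecast of 29.0 kcal/mol for the barrier lay 4.7 kcal/mol too low. The barrier belongs to one initial conformer.

The geometry of the saddle point is the next question. The computed structure shows an angle N9-C7-Cl2 of 170° at the transition state. GFN2-xTB gave the Wiberg bond orders and the charges. The two changing bonds there show N9-C7 with a bond order of 0.39 at the saddle and C7-Cl2 with a bond order of 0.45.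

The lengths come next. The product has N9-C7 at 1.52 Å in the path's last minimum. The saddle point has N9-C7 measuring 2.00 Å in the transition state. The guess of 1.98 Å for N9-C7 ended up 0.02 Å too short. On the reactant side, the chloroacetamide has C7-Cl2 at 1.79 Å at the reactant end. The saddle point shows C7-Cl2 at 2.36 Å in the transition state. The forecast of 2.38 Å for C7-Cl2 came out 0.02 Å too long. The potential mimics ωB97M-V in def2-TZVPD.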